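How high is the barrier when methanol gives two hydrogens to this imine, and what margin should I keep on a figure for a further reaction of the same class?

Start with what sits on the reacting atoms in `[CH3:4][OH:9].C[C:7](C)=[N:1]C1CCCC1>>[CH2:4]=[O:9].C[CH:7](C)[NH:1]C1CCCC1`. C7, the imine carbon, carries two methyl groups and is doubly bonded to N1. N1 carries a cyclopentyl ring, a ring of five carbons, and has no hydrogen on it. In the alcohol, C4 carries three hydrogens, H4 among them, and a single bond to O9, and O9 carries H9.

The step drawn here, read from left to right, is an uncatalysed transfer of two hydrogens from an alcohol to an imine.

Now take the changes pair by pair. The alcohol gives up its two hydrogens from two different atoms, H4 from carbon and H9 from oxygen, and the imine receives them at the two atoms of its double bond. On the carbon side, the H4-C4 bond breaks and the H4-C7 bond forms, so this hydrogen is bonded to carbon on both sides of the equation. On the heteroatom side, the O9-H9 bond breaks and the H9-N1 bond forms, so this one passes from oxygen to nitrogen. That makes two bonds that form and two that break. The two heavy-atom bonds in the middle of all this change their order in opposite senses: C4-O9 rises to a double bond, and C7-N1 drops to a single bond.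

The two methyl groups on C7, the cyclopentyl ring on N1 and the other two hydrogens on C4 keep their bonds as drawn, and no atom carries a formal charge on either side. What is new on the right is the carbon-oxygen double bond of `C=O`, and in `C[CH:7](C)[NH:1]C1CCCC1` a hydrogen on C7 and a hydrogen on N1, which is now a secondary amine nitrogen.

Both barriers count from the separated molecules, at B3LYP-D3(BJ)/def2-SVP, with geometries and harmonic frequencies of that level, as ideal gases at 298.15 K and 1 atm each; in this class two molecules meet at the saddle point. Added here are the changes in zero-point energy and thermal enthalpy and the entropy term, which is minus the temperature times the change in entropy. In electronic energy 16.8 kcal/mol, in free energy 30.7 kcal/mol: this reaction's correction comes to +13.9 kcal/mol. Two molecules become one unit at the saddle point, so free motion turns into vibration: the entropy term alone comes to +15.5 kcal/mol. Over 76 counted reactions of the class: a median of +10.6 kcal/mol, +10.0 kcal/mol to +12.3 kcal/mol for four in five; here it lies over that range. A margin of 1.7 kcal/mol around the electronic barrier plus 10.6 kcal/mol took in at least four in five of these reactions: keep it for a further reaction. 16.8 kcal/mol plus 10.6 kcal/mol makes 27.4 kcal/mol; computed: 30.7 kcal/mol; the gap, 3.3 kcal/mol, lies outside the margin. B3LYP-D3(BJ)/def2-SVP puts this step's electronic barrier too low: on the same geometries ωB97M-V/def2-TZVP gives 28.2 kcal/mol.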